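`CO/[C:7]([CH3:5])=[CH:8]/[C:2](C)=[O:9]`

Look first at what is drawn. C7 carries a methoxy group and the methyl carbon C5, and it is double-bonded to C8. C8 bears one hydrogen and is joined to C2, which holds a methyl group of its own and the carbonyl oxygen O9. H5 is one of the three hydrogens on C5. Here is the reaction as drawn: `CO/[C:7]([CH3:5])=[CH:8]/[C:2](C)=[O:9]>>CO[C:7](=[CH2:5])/[CH:8]=[C:2](/C)[OH:9]`. As drawn, from left to right, this step is a [1,5] sigmatropic shift of hydrogen from a methyl group, cis to the carbonyl group, to the oxygen of an enone or enal, giving a dienol.

What has to change? H5-C5 breaks and H5-O9 forms. You can read the rest off the drawing as well: C5-C7 rises to a double bond, C8-C2 rises to a double bond, C7-C8 drops to a single bond and C2-O9 drops to a single bond.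

What would someone predict from these structures alone? The forecaster reasoned that breaking a strong carbon-hydrogen bond on a methyl group would be costly. It thought the dienol would be less stable than the starting carbonyl compound, and it expected the barrier to stay high. The forecaster reasoned that the path would be pericyclic, so the two bonds to H5 should change in step. It expected H5 to stand midway between C5 and O9 at a central transition state. It expected one stage, with no intermediate on the way.

Now follow the path with me. What follows is electronic energy at B3LYP-D3(BJ)/def2-SVP in the gas phase, with each barrier counted from the minimum at the reactant end of the path, wherever nothing else is named. By bond order is meant the Wiberg bond order in the IAO basis.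

Keep your eye on H5, C5 and O9: once 24% of the stretch of the path in which the bonds change lies behind, the electronic energy at B3LYP-D3(BJ)/def2-SVP in the gas phase has come to 14.1 kcal/mol above the minimum at the reactant end of the path; H5-O9 measures 1.64 Å (bond order 0.10), H5-C5 measures 1.11 Å (0.81).

Where does the transition state lie? 50% of the stretch of the path in which the bonds change lies before the transition state. The blind forecast that the transition state would be central holds: judged by how far the bond changes have come at the transition state, 57% on average (under 40% early, over 60% late), the transition state is central; the per cent of the stretch says where it lies on the way, which is another measure.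

How high is the climb? The calculation gives a barrier of 29.7 kcal/mol above the minimum at the reactant end of the path, in electronic energy at ωB97M-V/def2-TZVP//B3LYP-D3(BJ)/def2-SVP in the gas phase. The path's own profile has a barrier of 27.3 kcal/mol above the minimum at the reactant end of the path, in electronic energy at B3LYP-D3(BJ)/def2-SVP in the gas phase. The blind forecast of 37.0 kcal/mol for the barrier in electronic energy above the minimum at the reactant end of the path at B3LYP-D3(BJ)/def2-SVP in the gas phase was 9.7 kcal/mol too high.

Do the two bonds to H5 change in step? H5-C5 is half changed at 46% of the stretch of the path in which the bonds change, and H5-O9 is half changed at 48% of that stretch. At the transition state, H5-C5 and H5-O9 are about equally far along. As for the sequence, the blind forecast that the two bonds would change together along the path is left without a verdict here.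

And the shape of the path? The forecast that the path would run in one stage holds: the path runs in one stage.

Look again at H5, with O9 and C5 on either side: once 96% of the stretch of the path in which the bonds change lies behind, the electronic energy at B3LYP-D3(BJ)/def2-SVP in the gas phase has come to 19.7 kcal/mol above the minimum at the reactant end of the path; H5-O9 measures 0.99 Å (bond order 0.75), H5-C5 measures 1.87 Å (0.09). The point at 96% of that stretch is not the path's end: its energy stands 2.6 kcal/mol above the minimum at the product end of the path. The step has a reaction energy that comes to 17.1 kcal/mol between the minima at the two ends of the path, in electronic energy at B3LYP-D3(BJ)/def2-SVP in the gas phase.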